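The groups at the reacting atoms can be read straight off the drawing: `COC(=O)[C:9]#[N+:7][N-:8]C.CC(=O)OC[C:4]#[C:2]C>>COC(=O)[c:9]1[n:7][n:8](C)[c:2](C)[c:4]1COC(C)=O`. As drawn, from left to right, this step is a 1,3-dipolar cycloaddition of a nitrile imine to an alkyne.

In the nitrile imine, C9 carries a methyl ester group and is joined by a triple bond to N7, which has a formal positive charge. N7 is bonded to N8, which has a formal negative charge and carries a methyl group. C9 and N8 are the two ends of this three-atom chain, and both of them react.

The alkyne has two different ends. C2 carries a methyl group. C4 carries an acetoxymethyl group: a methylene group on C4, then an oxygen, then an acetyl group.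

Two bonds form. C9-C4 joins the carbon with the methyl ester to the alkyne carbon with the acetoxymethyl group. N8-C2 joins the nitrogen with the methyl group to the alkyne carbon with the methyl group. C9-N7, drawn as a triple bond, drops to a double bond, and C4-C2, also drawn as a triple bond, drops to a double bond.

What is new in the product `COC(=O)[c:9]1[n:7][n:8](C)[c:2](C)[c:4]1COC(C)=O` is a ring of five atoms, closed by those two bonds, in which each nitrogen is formally neutral. In this ring C9 bears the methyl ester, C4 the acetoxymethyl group, C2 one methyl group and N8 the other, and N7 has N8 and C9 as its two neighbours.

One level throughout, B3LYP-D3(BJ)/def2-SVP, geometries and harmonic frequencies included; 298.15 K, ideal gases at 1 atm each; in this class two molecules meet at the saddle point; each barrier is taken from the separated molecules. To the electronic barrier are added the changes in zero-point energy and thermal enthalpy and the entropy term, which is minus the temperature times the change in entropy. This step has an electronic barrier of 3.4 kcal/mol; in free energy it stands at 17.9 kcal/mol: a correction of +14.5 kcal/mol. Taken alone the entropy term amounts to +14.1 kcal/mol; joining two freely moving molecules into one unit at the saddle point trades translation and rotation for vibration. Over 155 counted steps of the class: a median correction of +12.6 kcal/mol, +11.4 kcal/mol to +14.5 kcal/mol for four in five; this step's correction lies at the upper end of that range. With only the electronic barrier of a further step in hand: add 12.6 kcal/mol, keep 1.9 kcal/mol as margin; at least four of five counted steps lay inside. Tried on this step: 3.4 kcal/mol and 12.6 kcal/mol add up to 16.0 kcal/mol; the calculation gives 17.9 kcal/mol: 1.9 kcal/mol off, inside the margin.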